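Begin with what the drawing puts in front of you: `N#Cc1ccc[c:8]([C:7](=O)[N:6]=[N+:2]=[N-:9])c1>>N#Cc1ccc[c:8]([N:6]=[C:7]=O)c1.[N:2]#[N:9]`. The step drawn here, read from left to right, is a Curtius rearrangement. What sits at the reacting atoms on the left? The reactant is a benzene ring with two substituents, a cyano group and, meta to it, an acyl azide group. The ring carbon C8 bears the carbonyl carbon C7, and C7 carries its oxygen and N6. N6 is the near end of the azide group, which continues through N2, with a formal plus charge, to N9, with a formal minus charge. And on the right? You find two molecules: an aryl isocyanate, with its cyano group meta to the isocyanate group, and dinitrogen, made of N2 and N9. Which bond is new? C8-N6 forms, joining the ring directly to nitrogen. Which bonds are gone? C8-C7 breaks, and N6-N2 breaks. Now look at C7-N6: it rises to a double bond, and C7 now stands between N6 and the oxygen in the isocyanate group on C8. What of N2-N9? It is drawn as a double bond in the reactant and as a triple bond in dinitrogen, where neither atom carries a formal charge. Reaction energies are differences between the separate, relaxed molecules of the two sides; all energies are electronic energies in the gas phase; both levels are run on one set of geometries, from B3LYP-D3(BJ)/def2-SVP. For this step the calculation gives a reaction energy of -47.3 kcal/mol at B3LYP/def2-SVP and of -44.2 kcal/mol at B3LYP-D3(BJ)/def2-SVP; that is a shift of +3.1 kcal/mol. For this class (224 counted steps), the same change of level shifts the reaction energy by +3.2 kcal/mol in the median, by +2.4 kcal/mol to +3.8 kcal/mol in eight of ten; this step, one of those counted, lies inside that span. For a further step in this class, add 3.2 kcal/mol to its reaction energy at B3LYP/def2-SVP to estimate the one at B3LYP-D3(BJ)/def2-SVP; 0.8 kcal/mol is the margin, that span's farthest reach from its median; the margin tells how well the one level can stand in for the other in this class, not how accurate either is. For this step the rule yields -47.3 kcal/mol plus 3.2 kcal/mol, that is -44.1 kcal/mol, where B3LYP-D3(BJ)/def2-SVP gives -44.2 kcal/mol, a gap of 0.1 kcal/mol, inside the margin. This step's reaction energy is better taken from ωB97M-V/def2-TZVP, which on the same geometries gives -53.0 kcal/mol.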